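`C[c:5]1nc[cH:4][n:3][n:9]1.[CH:8]#[CH:1]`

Let us start with what the board shows. One molecule is a six-membered ring with three nitrogens in it. On that ring, C5 carries a methyl group and sits between N9 and a further ring nitrogen. C4 carries a hydrogen and is bonded to N3, and N3 is bonded to N9. The other molecule is acetylene, with one hydrogen on each of C8 and C1. We write the step out in full: `C[c:5]1nc[cH:4][n:3][n:9]1.[CH:8]#[CH:1]>>C[c:5]1nc[cH:4][cH:1][cH:8]1.[N:3]#[N:9]`. Reading across the arrow, C5-C8 and C4-C1 form, C5-N9 and N3-C4 break, and N3 and N9 leave as dinitrogen.

What should we make of this from the structures alone? The forecaster reasoned that the three ring nitrogens would pull density out of the ring. The forecaster judged that an alkyne with no donor group would pair only weakly with such a ring. It expected the barrier to reflect that weak pairing. The forecaster thought that the contacts at C5-C8 and C4-C1 would belong to the climb. It expected the stretching of C5-N9 and N3-C4 to come in the descent. C5-C8 should then change ahead of N3-C4. The forecaster concluded that the transition state would sit early, since the ring bonds to nitrogen would still be intact there. The forecaster reasoned that the loss of dinitrogen would run steeply downhill with no second barrier. It expected two stages through one transition state, with no intermediate between them.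

The step drawn here, read from left to right, is a Diels-Alder reaction of a triazine or pyridazine with an alkyne in which dinitrogen leaves in the same kinetic step. From the saddle point the path followed at this level leads down to the aromatic ring and N2 and passes the bicyclic adduct's geometry without stopping at a minimum.

Now we need energies and bond orders. What follows is electronic energy at B3LYP-D3(BJ)/def2-SVP in the gas phase wherever nothing else is named, with each barrier counted from the complex of the two partners. Bond orders are Wiberg bond orders in the IAO basis and charges are IAO charges.

Where does the transition state lie? The transition state lies at 19% of the stretch of the path in which the bonds change. The blind forecast that the transition state would be early holds: the four forming and breaking bonds have made 20% of their change in bond order at the transition state, on average: by that measure (under 40% early, over 60% late) it is early; where it lies on the way, in per cent of the stretch, is another measure.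

How high is that saddle point? The calculation gives a barrier of 27.1 kcal/mol in electronic energy above the complex of the two partners at ωB97M-V/def2-TZVP//B3LYP-D3(BJ)/def2-SVP in the gas phase. Beside it stands a barrier of 24.7 kcal/mol in electronic energy above the complex of the two partners at B3LYP-D3(BJ)/def2-SVP in the gas phase. The blind forecast of 28.0 kcal/mol for the barrier in electronic energy above the complex of the two partners at B3LYP-D3(BJ)/def2-SVP in the gas phase lies 3.3 kcal/mol over the calculated value.

We put our finger on C5-C8 and C4-C1: at 25% of the stretch of the path in which the bonds change the electronic energy at B3LYP-D3(BJ)/def2-SVP in the gas phase is 22.8 kcal/mol above the complex of the two partners, with C5-C8 at 2.09 Å (bond order 0.47), C4-C1 at 2.04 Å (0.51), C5-N9 at 1.41 Å (1.14), N3-C4 at 1.40 Å (1.17).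

Do C5-C8 and C4-C1 change as a pair? Along the path C4-C1 and C5-C8 change together. And C5-N9 with N3-C4? Along the path N3-C4 and C5-N9 change together. Across the two pairs, the blind forecast that C5-C8 would change before N3-C4 along the path holds: along the path C5-C8 changes before N3-C4. C5-C8 is half changed at 35% of the stretch of the path in which the bonds change, and N3-C4 is half changed at 63% of that stretch.

What shape does the whole path take? The blind forecast that the path would run in two stages holds: the path runs in two stages through a single transition state, with no minimum between them.

Now C5-N9 and N3-C4 are the bonds to watch: at 98% of the stretch of the path in which the bonds change the electronic energy at B3LYP-D3(BJ)/def2-SVP in the gas phase is 67.6 kcal/mol below the complex of the two partners, with C5-C8 at 1.42 Å (bond order 1.32), C4-C1 at 1.41 Å (1.37), C5-N9 at 2.23 Å (0.11), N3-C4 at 2.27 Å (0.10). At 98% of that stretch the path is not yet at its end: the energy there lies 30.9 kcal/mol above the minimum at the product end of the path. The step carries a -98.5 kcal/mol reaction energy in electronic energy between the minima at the two ends of the path at B3LYP-D3(BJ)/def2-SVP in the gas phase.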